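Notes to self on the fragmentation of `NOCC(N)N`. What the forecaster could see: the drawn structures, the list of bonds that change, and the kind of calculation asked for. What it had no access to: any computed length, bond order, charge or energy.

The drawn reaction is `N[CH:6](N)[CH2:7][O:4][NH2:8]>>[H]/[N:8]=[O+:4]/[CH2-:7].N[CH2:6]N`. Reading the labels: C6 carries two amino groups and is joined to the methylene carbon C7. C7 is joined to O4, and O4 to N8, which bears H8. In the step the bond C6-C7 breaks, N8-H8 breaks, and C6-H8 forms. One fragment leaves as `NCN`. The other is `[H]/[N:8]=[O+:4]/[CH2-:7]`, drawn with a positive formal charge on O4 and a negative one on C7.

Now the forecast, retold briefly. The forecaster reasoned that the charged fragment would be a high-energy species, in the mistaken belief that nothing in it could spread the negative charge on the methylene carbon, a charge that is in fact shared with N8 by resonance. It therefore expected a strongly uphill reaction. From that the forecaster concluded that the transition state should be late, with the carbon-carbon bond largely gone and the hydrogen transfer far along at the saddle point. The forecaster also judged that C6 would be a reluctant acceptor for the hydrogen, since it mistakenly thought that carbon already rich in electrons, when the attached nitrogens in fact draw electron density away from this saturated carbon. With no driving force expected, the barrier should be very high, above what the forecaster thought usual for pericyclic reactions. For the geometry it pictured the hydrogen roughly midway between nitrogen and carbon, and it guessed the same stretched distance for both bonds to H8.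

On to the calculation, geometry first. I start with the hydrogen that moves. The bond it leaves begins with N8-H8 at 1.03 Å at the reactant end of the path. At the saddle point the optimised structure has N8-H8 at 1.27 Å at the transition state. The forecast of 1.35 Å for N8-H8 was 0.08 Å too long, which counts as a hit. The partner contact is the new bond to carbon, and here the saddle point shows C6-H8 at 1.43 Å. Regarding this distance, the forecast of 1.35 Å for C6-H8 was 0.08 Å too short, which counts as a hit. For reference, the finished bond in the diaminomethane fragment has C6-H8 at 1.11 Å at the product end of the path. The carbon-carbon bond starts with C6-C7 at 1.54 Å at the reactant end of the path, and the saddle point has C6-C7 at 2.62 Å at the transition state.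

The vibration that carries the system over the top comes with a single imaginary frequency of 1406i cm-1. Looking at what moves in it: of the stretching of the three forming and breaking bonds in the imaginary mode, C6-H8 makes up 53%, and of the stretching of the three forming and breaking bonds in the imaginary mode, N8-H8 makes up 47%. For the third bond, of the stretching of the three forming and breaking bonds in the imaginary mode, C6-C7 makes up 0%.

Next question: how far has each bond come at the saddle point? A convention to note for later: bond orders are Wiberg bond orders in the IAO basis and charges are IAO charges, at B3LYP-D3(BJ)/def2-SVP. For the hydrogen transfer, N8-H8 stands at 45% of its change in bond order at the transition state, and C6-H8 stands at 44% of its change in bond order. For the skeleton, C6-C7 stands at 70% of its change in bond order. Side by side, the bond order of N8-H8 at the transition state, 0.50, is larger than that of C6-C7, 0.29. The bond from C7 to O4 is drawn single on both sides, and the computed structure shows a C7-O4 bond order of 1.26 at the transition state. As an overall figure, the three forming and breaking bonds have made 53% of their change in bond order on average. On the position of the saddle point: the blind forecast that the transition state would be late does not hold: this is a central transition state.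

Charges, reactant against saddle point, for the two carbons that part. The calculation finds C7 with a charge of -0.04 e at the reactant end of the path and C7 with a charge of -0.14 e at the transition state. Its former neighbour appears as C6 with a charge of 0.09 e at the reactant end of the path and C6 with a charge of -0.06 e at the transition state.

Energies come at the end of these notes. The convention: the level is ωB97M-V/def2-TZVP//B3LYP-D3(BJ)/def2-SVP in the gas phase and the energies are given in electronic energy, unless something else is named; a barrier is counted from the minimum at the reactant end of the path. Between the two ends there is a reaction energy of 65.4 kcal/mol in electronic energy between the minima at the two ends of the path at ωB97M-V/def2-TZVP//B3LYP-D3(BJ)/def2-SVP in the gas phase. The climb to the saddle point comes out as a barrier of 92.7 kcal/mol in electronic energy above the minimum at the reactant end of the path at ωB97M-V/def2-TZVP//B3LYP-D3(BJ)/def2-SVP in the gas phase. The blind forecast of 66.0 kcal/mol for the barrier in electronic energy above the minimum at the reactant end of the path at ωB97M-V/def2-TZVP//B3LYP-D3(BJ)/def2-SVP in the gas phase was 26.7 kcal/mol too low.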